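Which bonds change in the step `CC(C)(C)O[C@:3](Oc1ccccc1)([N@@H+:1](Cc1c[nH]c2c(O)nc(O)nc12)[C@H](CO)CNS(N)(=O)=O)[O-:10].c1c[c:4]([nH:8]cc1)=[O:6]>>c1(C[N:1]([C@:3](Oc2ccccc2)([OH:10])OC(C)(C)C)[C@@H](CNS(=O)(=O)N)CO)c2c(c(O)nc(O)n2)[nH]c1.c1c[n:8][c:4]([OH:6])cc1`, what does its transition state look like, and how high is its barrier?

O10-H8 and H1-O6 have to form, and N1-H1 and N8-H8 have to break. H1 goes from N1 of the substrate to O6 of the pyridone, and H8 goes from N8 of the pyridone to O10 of the substrate. As drawn, the step is a proton relay through 2-pyridone that turns a zwitterionic tetrahedral adduct into the neutral one.

C3 bears N1, O10, a tert-butoxy group and a phenoxy group. N1 carries the formal positive charge and O10 the formal negative charge. N1 also bears a methylene group joined to a fused ring system and a carbon with a hydroxymethyl side chain. The pyridone is a six-membered ring. Its N8 is bonded to C4, and C4 bears O6. In the products, N1 and O10 are neutral, and the former H1 sits on O6 of a ring whose N8 carries no hydrogen.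

Where do H8 and H1 stand at the transition state, and which of the two is nearer its new partner? The two bonds that break measure N1-H1 at 1.04 Å at the reactant end and N8-H8 at 1.05 Å at the reactant end of the path. The computed saddle point has O10-H8 at 1.04 Å and H1-O6 at 1.28 Å and N1-H1 at 1.23 Å and N8-H8 at 1.57 Å at the saddle point. The two bonds that form measure O10-H8 at 1.00 Å at the path's product end and H1-O6 at 0.99 Å in the path's last minimum.

Bond orders are Wiberg values, by GFN2-xTB. How much of each bond is present at the transition state? For the bonds that form, the calculation shows O10-H8 with a bond order of 0.69 at the transition state and H1-O6 with a bond order of 0.38. For the bonds that break, it has N1-H1 with a bond order of 0.49 and N8-H8 with a bond order of 0.17.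

What of the bonds between heavy atoms next to the two hydrogens, C3-O10, N1-C3 and O6-C4? Around C3, the saddle point has C3-O10 with a bond order of 1.07 and N1-C3 with a bond order of 0.87. On the pyridone side, the same structure has O6-C4 with a bond order of 1.27.

How high does the barrier lie, and where does the step finish? Behind coordinates and energies stands a neural network potential named OrbMol v2. Numbers mean gas-phase electronic energy, measured from the reactant-side minimum, unless noted; in that minimum the molecules lie together as one complex. The calculation arrives at a barrier that comes to 5.9 kcal/mol. The step as a whole comes out with a reaction energy that comes to 0.1 kcal/mol from one end of the path to the other, where the products remain together as one complex. The path started from a single starting conformer. The potential was built to copy ωB97M-V with def2-TZVPD. The energy of the saddle point was lowered by three tenths of a kcal/mol, a shift fitted to DFT on similar steps.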